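The groups at the reacting atoms can be read directly from the step as drawn, `C[N+:8](=[CH2:7])[N-:5]C(=O)C(F)(F)F.CS(=O)(=O)[C:3](C)=[CH2:2]>>CS(=O)(=O)[C@@:3]1(C)[N:5](C(=O)C(F)(F)F)[N:8](C)[CH2:7][CH2:2]1`. As drawn, from left to right, this step is a 1,3-dipolar cycloaddition of an azomethine imine to an alkene. The left side holds two molecules. In the azomethine imine, N8 carries the formal positive charge, a methyl group and a double bond to C7, a methylene end. Its neighbour N5 carries the formal negative charge and a trifluoroacetyl group, attached through the carbonyl carbon, with three fluorine atoms on the adjacent carbon. The alkene has its double bond between C2 and C3. C2 is a methylene end with two hydrogens. C3 bears a methyl group and a methylsulfonyl group; the sulfur of that group is attached directly to C3 and holds two oxygen atoms and a methyl group of its own. The right side holds one molecule, a saturated ring of five atoms that runs C3, N5, N8, C7, C2 and back to C3. Two bonds form: C7-C2 joins the methylene end of the azomethine imine to the methylene end of the alkene, and N5-C3 joins the acylated nitrogen to the substituted alkene carbon. C7-N8 drops to a single bond, and C2-C3 drops to a single bond. The formal charges on N5 and N8 are gone from the product. C7 and C2 stand side by side in the ring as methylene groups. C3 now carries four different groups, namely methyl, methylsulfonyl, N5 and C2, and the product is drawn with one configuration at this centre. Both levels are run on one set of geometries, from B3LYP-D3(BJ)/def2-SVP; by reaction energy is meant the difference between the separate, relaxed molecules of the two sides; the comparison is of electronic energies in the gas phase. This step's reaction energy is -45.0 kcal/mol at M06-2X/def2-TZVP and -47.9 kcal/mol at ωB97M-V/def2-TZVP; the shift is -2.9 kcal/mol. In this class, with 238 steps counted, the shift has a median of -2.9 kcal/mol, eight of ten from -3.4 kcal/mol to -2.3 kcal/mol; among those counted, this step lies inside that span. As to a further step of the class, its reaction energy at M06-2X/def2-TZVP less 2.9 kcal/mol stands for the one at ωB97M-V/def2-TZVP, usually to within 0.6 kcal/mol (how far the span above reaches from its median); it is the shift's spread that the margin measures: how near either level comes to the true value is another matter. Worked on this step, -45.0 kcal/mol less 2.9 kcal/mol makes -47.9 kcal/mol: the value at ωB97M-V/def2-TZVP, to the tenth.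

How often such an estimate holds was counted on some computed cases of the class; for further cases it may hold less often.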